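The forecaster thought first of a formyl group that would move from the imine carbon to the far carbon of the alkene. It reasoned that the site vacated on the imine carbon would be used to close a three-membered ring. The forecaster pictured the three bond changes as one cyclic reorganisation of electrons.

What the drawn structures show can be said plainly. The reactant is `[H]/N=[C:9](\C[CH:4]=[CH2:6])[CH:5]=O`, in which C9 carries the imine nitrogen, the formyl carbon C5 and a methylene group that is bonded to C4. The product is `[H]/N=[C:9]1\C[CH:4]1[CH2:6][CH:5]=O`. Between the two pictures C9-C4 forms, C5-C6 forms and C9-C5 breaks, while C4-C6 drops to a single bond. The new ring of the product holds C9, the methylene carbon and C4. The four reacting atoms form a ring of four at the transition state.

On the barrier, the forecaster reasoned that the bond between imine carbon and formyl carbon would be costly to break, since it thought this bond to be stiffened by conjugation of the two groups. It expected the alkene to have to twist so that both of its carbons could reach their new partners. The forecaster argued that the small ring would add part of its cost at the transition state. It also reasoned that the imine group could take up some electron deficiency and that the formyl group could carry negative charge, which it thought would keep the barrier from going higher. The forecaster expected a product above the reactant. For the geometry, it expected the ring-closing bond to be the further advanced of the two forming bonds, and it expected the bond to the formyl carbon to be the longer one. The forecaster judged that the transition state would be central.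

The RGD1 data set gives the saddle point and the energies: electronic energies at B3LYP-D3/TZVP in the gas phase, each side as the set optimised it. Ours, on the set's geometries, are the bond orders (Wiberg, IAO basis) and the IAO charges, at B3LYP-D3(BJ)/def2-SVP. The set assigned the saddle point to this reaction with a trained classifier, and it reports no path followed from it at a DFT level.

At the saddle point the calculation gives 1.87 Å for C9-C4 and 1.69 Å for C5-C6 and 1.87 Å for C9-C5 at the transition state. The bond orders belong to the same picture: the calculation finds a bond order of 0.36 for C9-C4, a bond order of 0.69 for C5-C6 and a bond order of 0.50 for C9-C5. The alkene bond shows a bond order of 1.16 for C4-C6. On the two forming bonds: at the transition state, C9-C4 is less advanced than C5-C6. Expressed as shares, C9-C4 stands at 35% of its change in bond order at the transition state, and C5-C6 stands at 69% of its change in bond order. The forecast that the ring-closing bond would be the further advanced, and the bond to the formyl carbon the longer, does not hold. For the breaking bond, C9-C5 stands at 48% of its change in bond order. The question of polarisation is addressed by the charges, for which the calculation gives C5 with a charge of 0.21 e and C6 with a charge of -0.32 e. The other two ring atoms appear as C9 with a charge of 0.12 e and C4 with a charge of 0.00 e. For the position of the saddle point as a whole, on average the three forming and breaking bonds stand at 51% of their change in bond order.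

The energies come next. The calculation gives a barrier of 82.5 kcal/mol above the reactant. The two sides are separated by a 20.9 kcal/mol reaction energy. For the back reaction the calculation gives a reverse barrier of 61.5 kcal/mol above the product.

The verdicts can now be taken item by item. On the ring-closing bond: the blind forecast of 2.10 Å for C9-C4 at the transition state is 0.23 Å longer than the calculated value. On the bond to the formyl carbon: the forecast of 2.20 Å for C5-C6 is 0.51 Å longer than the calculated value. On the position of the transition state: the blind forecast that the transition state would be central holds: the saddle point is central. On the height of the barrier: the blind forecast of 45.0 kcal/mol for the barrier lies 37.5 kcal/mol under the calculated value.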